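Question: for the rearrangement `C[C:7](=O)[C@H:4]1C[C@H:8](N)[C:9]1=O>>C[C:7](=O)[C:9](=O)[C@H:4]1C[C@@H:8]1N`, what did a forecast made from the structures alone say about the barrier, the transition state and two of the changing bonds, and what does the calculation give?

The forecaster pictured a skeletal reshuffle of a four-membered ring into a three-membered one, with no bond expected to be either intact or gone at the saddle point. It reasoned that two bonds breaking and two forming among four carbons would be costly, since the bonding electrons would have to be spread over several partly bonded carbons. The forecaster thought that the amino group would steady positive character on its carbon. It thought likewise that the two carbonyl groups could take up charge. The forecaster concluded that these polar effects would bring the barrier down from a prohibitive height, but that the barrier should stay in the range it assumed for thermal skeletal shifts of such carbonyl compounds. The forecaster judged that trading the cyclobutanone for a cyclopropane with two adjacent carbonyl groups would leave the two sides close in energy, so it expected a central transition state. The forecaster inferred that C4-C7 would be stretched past a normal single bond there, and that C4-C8 would be somewhat longer than C4-C7.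

Now the structures themselves. The reactant `C[C:7](=O)[C@H:4]1C[C@H:8](N)[C:9]1=O` is a four-membered ring in which the ring carbonyl carbon C9 is bonded to both C4 and C8. C4 carries the acetyl group through C7, and C8 carries the amino group. In the product `C[C:7](=O)[C:9](=O)[C@H:4]1C[C@@H:8]1N`, C4 and C8 belong to a three-membered ring, and C9 stands outside it between C4 and C7. Four bonds change: C4-C8 forms, C9-C7 forms, C4-C7 breaks and C8-C9 breaks. The four reacting atoms make up a ring of four at the saddle point.

The geometry that the calculation gives there has C4-C8 at 2.22 Å and C9-C7 at 1.82 Å and C4-C7 at 2.32 Å and C8-C9 at 1.92 Å at the transition state. On the two bonds at C4 and their partners: C4-C8 at the transition state, 2.22 Å, is longer than C9-C7, 1.82 Å, and C4-C7 at the transition state, 2.32 Å, is longer than C8-C9, 1.92 Å. The forecaster's guess that C4-C8 would be longer than C4-C7 does not hold.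

How far has each bond changed? A word on the measures: the bond orders are of Wiberg's kind, in the IAO basis and the charges are IAO charges, at B3LYP-D3(BJ)/def2-SVP on the data set's geometries. For the forming pair, C4-C8 has made 12% of its change in bond order at the transition state, and C9-C7 has made 56% of its change in bond order. For the breaking pair, C4-C7 has made 78% of its change in bond order, and C8-C9 has made 49% of its change in bond order. Over the whole set, the four forming and breaking bonds have made 49% of their change in bond order on average. The calculation also gives a synchronicity of 0.75 at the transition state. The charges found on the two carbonyl carbons are a charge of 0.36 e on C7 at the transition state and a charge of 0.22 e on C9, and on the two ring carbons a charge of -0.18 e on C4 and a charge of 0.02 e on C8.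

How high is the saddle point? On the convention: what follows is electronic energy at B3LYP-D3/TZVP in the gas phase wherever nothing else is named, with each barrier counted from the reactant as the data set optimised it on its own. The energies are the RGD1 data set's own, at B3LYP-D3/TZVP; the set assigned the saddle point to this reaction with a trained classifier and reports no path followed from it at a DFT level; bond orders and charges are ours, at B3LYP-D3(BJ)/def2-SVP on the data set's geometries. The calculation gives a barrier in electronic energy at B3LYP-D3/TZVP in the gas phase (above the reactant as the data set optimised it on its own) that comes to 67.3 kcal/mol. Between the two sides it gives a 5.4 kcal/mol reaction energy in electronic energy at B3LYP-D3/TZVP in the gas phase (between the molecules of the two sides, each as the data set optimised it on its own). At this level the calculation puts the product further uphill than the forecaster's guess of "close in energy" suggested. For the way back it gives a reverse barrier of 61.9 kcal/mol in electronic energy at B3LYP-D3/TZVP in the gas phase (above the product as the data set optimised it on its own).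

The verdicts, item by item. On the barrier: the blind forecast of 45.0 kcal/mol for the barrier in electronic energy at B3LYP-D3/TZVP in the gas phase (above the reactant as the data set optimised it on its own) came out 22.3 kcal/mol too low. On the position of the transition state: the blind forecast that the transition state would be central holds: the transition state is central. On the bond that closes the three-membered ring: the blind forecast of 2.15 Å for C4-C8 at the transition state came out 0.07 Å too short, which counts as a hit. On the bond to the acetyl carbon: the forecast of 2.05 Å for C4-C7 came out 0.27 Å too short.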